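Which bonds change when this ring of four nitrogens takes up vinyl acetate, and how high is the barrier?

In `C[c:10]1[n:6][n:8][cH:7][n:3][n:5]1.CC(=O)O[CH:11]=[CH2:4]>>CC(=O)O[C@@H:11]1[C@H:7]2[N:8]=[N:6][C@:10](C)([N:5]=[N:3]2)[CH2:4]1` two bonds have to be made, C10-C4 and C7-C11, and no bond breaks outright. Take the two partners one at a time. The ring `C[c:10]1[n:6][n:8][cH:7][n:3][n:5]1` has six members, four nitrogens and two carbons: C10 bears the methyl group, C7 bears a hydrogen, and the two carbons are linked through two nitrogen pairs, N6 with N8 on one side and N5 with N3 on the other. The partner `[CH2:4]=[CH:11]OC(C)=O` has its double bond between C11, which bears the acetate oxygen, and C4, a methylene end.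

Now join them. C4 bonds to C10, the carbon with the methyl group, and C11 bonds to C7, the carbon with the hydrogen, so the two-carbon unit spans the ring. C4-C11 drops to a single bond. Inside the ring, C10-N5, C10-N6, N3-C7 and N8-C7 each drop to a single bond. N5-N3 and N6-N8 each rise to a double bond.

The result is `CC(=O)O[C@H:11]1[CH2:4][C@:10]2(C)[N:6]=[N:8][C@H:7]1[N:3]=[N:5]2`, a bicycle with C10 and C7 as bridgeheads and three bridges of two atoms each: N5 and N3, N6 and N8, C4 and C11. Each pair of bridges closes a six-membered ring: C10, N5, N3, C7, N8, N6 is one, C10, C4, C11, C7, N3, N5 is another, and C10, C4, C11, C7, N8, N6 is the third. C10 ends with four single bonds, to the methyl carbon, N5, N6 and C4. C7 ends with four as well, to its hydrogen, N3, N8 and C11. The acetate group and the methyl group come through unchanged, and all four nitrogens stay in the product.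

That leaves the height of the saddle point between the complex of the partners and this bicycle.

No structure was relaxed in a solvent: each number there rests on single points at the gas-phase geometries and is set against the gas phase; energies are electronic, at B3LYP-D3(BJ)/def2-SVP, the barrier counted from the complex of the two partners; 0.5 kcal/mol or less counts as about the same. The calculation finds a barrier of 18.8 kcal/mol in the gas phase. In the conductor-like model acetonitrile lowers the barrier by 2.4 kcal/mol and toluene lowers it by 1.2 kcal/mol. In SMD acetonitrile lowers the barrier by 1.6 kcal/mol and toluene raises it by 0.2 kcal/mol: the second counts as about the same as in the gas phase. The two continuum models part most for toluene: SMD gives a barrier 1.4 kcal/mol higher than the conductor-like model. By charge is meant the IAO charge. The labelled atoms are the ring atoms C10, N6, N8, C7, N3 and N5 and the two vinyl carbons C11 and C4, and at them C10-C4 and C7-C11 form, C4-C11, C10-N5, C10-N6, N3-C7 and N8-C7 drop to single bonds, and N5-N3 and N6-N8 rise to double bonds. Signs aside, the labelled atoms bear about as much charge at the transition state as at the reactant end of the path. Of every 100 steps computed alike whose labelled atoms bear about as much charge, signs aside, at the transition state, acetonitrile in the conductor-like model lowers the barrier in 51, leaves it about the same in 33 and raises it in 16: this step is one of the 51 with the lower barrier; in SMD acetonitrile lowers this step's barrier.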